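Problem. Take `C[N:5](C)[CH2:9][O:4][CH:8](C)O>>C[N:5](C)[CH:8](C)O.[O:4]=[CH2:9]`, in which the reactant gives two products, one of them formaldehyde. How high is the barrier above the reactant, and which of C8-O4 and C8-N5 is further along at the transition state? The energies are electronic energies at B3LYP-D3/TZVP in the gas phase, each side as the set optimised it, each molecule on its own: the energies and the saddle point come from the RGD1 data set, which assigned the saddle point to this reaction with a trained classifier and reports no path followed from it at a DFT level. Ours are the bond orders (Wiberg, IAO basis) and the IAO charges, at B3LYP-D3(BJ)/def2-SVP on the set's geometries.

Solution. Read the reactant's connectivity. N5 carries two methyl groups and the methylene carbon C9. C9 is bonded to O4, and O4 is bonded to C8, the carbon that bears a methyl and a hydroxyl group. In the amine product N5 is bonded to C8 directly, and the C9 and O4 unit stands alone as the carbonyl product. So the bookkeeping is this: C8-N5 forms, C8-O4 breaks, C9-N5 breaks, and C9-O4 rises to a double bond. The reacting atoms N5, C9, O4 and C8 form a ring of four atoms at the saddle point.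

What does that ring look like? The optimised saddle point has lengths of 2.34 Å for C8-N5 and 2.35 Å for C8-O4 and 1.50 Å for C9-N5 at the transition state. How much bonding do those distances carry? The two bonds at C8 come out with a bond order of 0.27 for C8-N5 and a bond order of 0.29 for C8-O4. For the unit that becomes formaldehyde the analysis finds a bond order of 0.89 for C9-N5 and a bond order of 1.18 for C9-O4.

How far has each bond at C8 come, as a share of its own change between reactant and product? In those terms, C8-O4 has made 69% of its change in bond order, and C8-N5 has made 28% of its change in bond order. That is the comparison the problem asks for: at the transition state, C8-N5 is less advanced than C8-O4. For the remaining breaking bond, C9-N5 has made 15% of its change in bond order at the transition state. Where does the saddle point stand overall? Over all of them, the three forming and breaking bonds have made 37% of their change in bond order on average, and the transition state is early.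

How high is the climb? The calculation gives a 65.4 kcal/mol barrier above the reactant. What does the step cost overall? The two sides differ by a 20.9 kcal/mol reaction energy. For the way back there is a 44.6 kcal/mol reverse barrier above the separate products.

Answer: a barrier of 65.4 kcal/mol above the reactant at B3LYP-D3/TZVP; C8-O4 further along than C8-N5 at the transition state.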